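What does the one new bond of this step cost? The reaction as drawn is `c1cccc2c1[nH]cc2/C=C(/C(NC[c:3]1occ[cH:5]1)=O)C.[CH3:6]>>c1ccc2[nH]cc(/C=C(\C)C(NC[C:3]3[C@H:5]([CH3:6])C=CO3)=O)c2c1`. The change drawn is an addition of a small carbon radical to a ring carbon of a five-membered aromatic ring. Take the left side of the drawing. The ring of the substrate holds five atoms: C3, the ring oxygen, two other carbons and C5. C3 is bonded to the ring oxygen and to C5, and it carries the methylene group that links the ring to the amide nitrogen. C5 carries one hydrogen. The methyl radical brings C6. The indole and its alkene, at the other end of the amide, are drawn unchanged on the right side. There, C5-C6 is the bond that forms, and no bond is drawn as breaking. C3-C5 becomes single. C3 is drawn as the radical centre of the product, and C5 carries the hydrogen and the new methyl group.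

What has to be known next? How long is C5-C6 at the saddle, and what has become of the ring bond C3-C5 there? The computation returns C5-C6 measuring 2.15 Å in the transition structure, beside C3-C5 at 1.39 Å in the transition state. What scale is there for these values? The optimised structures on either side have a C3-C5 separation of 1.35 Å in the path's first minimum and C3-C5 measuring 1.50 Å at the product end of the path. The new bond appears as C5-C6 measuring 1.54 Å at the end of the path.

Now the energy: how high does the barrier lie, and where does the step finish? The zero is the separate molecules, in gas-phase free energy (1 atm, 298 K, Grimme's treatment of low modes). The source of both geometries and energies is the neural network potential OrbMol v2. The calculation puts the step at a 21.9 kcal/mol barrier. For the step as a whole there is a -1.0 kcal/mol reaction energy between the separate, relaxed molecules of the two sides. The path was traced from one initial conformer. The potential was trained to match ωB97M-V/def2-TZVPD. To match DFT on like steps, the energy of the separated reactants was raised by four tenths of a kcal/mol.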